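A: The forecaster saw the drawn structures, the bonds that change, the level and the medium. It saw no number from the calculation. Drawn out, the step is `CCC[C:9]1=[CH:1][C@@:7](C)([C:3](=O)OC)[CH:6]=[CH:4]1>>CCC[C:9]1=[CH:4][CH:6]=[C:7](C)[C@@H:1]1[C:3](=O)OC`.

A: As drawn, from left to right, this step is a [1,5]-sigmatropic shift of an acyl group around a cyclopentadiene ring.

B: What can be read off the drawing?

A: The reactant has a five-membered carbon ring. C7 is its one quaternary carbon, bearing the methyl group and the ester carbon C3, and C9 carries the propyl group. C1 and C6 are the ring neighbours of C7. On the left, C9-C1 and C4-C6 are drawn double; on the right, C9-C4 and C7-C6 are.

B: And the bonds that are made and lost?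

A: C3-C1 forms and C3-C7 breaks. In the product C1 carries a hydrogen and the ester carbon, and the methyl group stays on C7.

B: So the ester carbon moves from C7 to its neighbour C1. How did the forecaster think about the climb?

A: The forecaster reasoned that the carbonyl pi system should overlap with the ring pi system during the crossing. It thought a carbonyl group should migrate more easily than a plain alkyl group. The forecaster expected a barrier below that of a simple alkyl shift and above that of a hydrogen shift around the same ring.

B: And the two partial bonds?

A: The forecaster expected the product to be the more stable end, with a quaternary centre giving way to a tertiary one. It reasoned that a downhill step should place the transition state a little toward the reactant. It expected the forming C3-C1 bond to be a little longer than the breaking C3-C7 bond. The forecaster pictured both partial bonds as stretched beyond a normal single bond.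

B: What look did it give the transition state as a whole?

A: The forecaster pictured the migrating carbon roughly midway between C1 and C7. It judged that this near-symmetry of bridging should make the transition state central.

B: Now the calculation. How high is the climb?

A: What follows is free energy (harmonic, 1 atm) at B3LYP-D3(BJ)/def2-SVP in the gas phase wherever nothing else is named, with each barrier counted from the minimum at the reactant end of the path. The calculation gives a barrier of 26.5 kcal/mol in free energy (harmonic, 1 atm) above the minimum at the reactant end of the path at B3LYP-D3(BJ)/def2-SVP in the gas phase. The blind forecast of 22.0 kcal/mol for the barrier in free energy (harmonic, 1 atm) above the minimum at the reactant end of the path at B3LYP-D3(BJ)/def2-SVP in the gas phase came out 4.5 kcal/mol too low.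

B: And what separates product from reactant?

A: The step comes with a reaction energy of -5.0 kcal/mol in free energy (harmonic, 1 atm) between the minima at the two ends of the path at B3LYP-D3(BJ)/def2-SVP in the gas phase.

B: Take the new bond next.

A: It finishes with C3-C1 measuring 1.52 Å at the product end of the path, and the optimised structure has C3-C1 measuring 1.84 Å at the transition state. The forecast of 2.20 Å for C3-C1 came out 0.36 Å too long.

B: And the bond that breaks?

A: It begins with C3-C7 measuring 1.53 Å at the reactant end of the path, and the saddle point of the path has C3-C7 measuring 1.85 Å at the transition state. The forecast of 2.12 Å for C3-C7 came out 0.27 Å too long.

B: Set the two side by side.

A: C3-C1 at the transition state, 1.84 Å, and C3-C7, 1.85 Å, are about the same.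

B: What do the electrons say about those two contacts?

A: By bond order is meant the Wiberg bond order in the IAO basis, by charge the IAO charge. The calculation assigns a C3-C1 bond order of 0.46 at the transition state and a C3-C7 bond order of 0.46.

B: And the ring bonds?

A: One pair shows a C7-C6 bond order of 1.30 and a C9-C4 bond order of 1.39. The other pair shows a C1-C9 bond order of 1.32 and a C4-C6 bond order of 1.47.

B: What about charge on the three carbons involved?

A: The calculation places 0.52 e on C3 at the reactant end of the path and 0.51 e on C3 at the transition state. Beside that stand -0.01 e on C7 at the reactant end of the path and 0.01 e on C7 at the transition state. Then come -0.17 e on C1 at the reactant end of the path and -0.16 e on C1 at the transition state.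

B: How far have the two bonds come?

A: C3-C1 has made 48% of its change in bond order, and C3-C7 has made 50% of its change in bond order. At the transition state, C3-C7 and C3-C1 are about equally far along, and along the path C3-C7 and C3-C1 change together. The path has a single stage, with a synchronicity of 0.98 at the transition state. The two forming and breaking bonds have made 49% of their change in bond order on average at the transition state.

B: And the position of the saddle point on the path?

A: The blind forecast that the transition state would be central holds: the transition state is central.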